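`c1(cc2ccccc2o/c1=N\[H])C(=O)N(c1c(NCc2cn(Cc3ccc(OC)cc3)nn2)ccc([c:3]1)Br)C[CH:7]=[CH2:5]`

C7-C3 is the bond that has to be made in `c1(cc2ccccc2o/c1=N\[H])C(=O)N(c1c(NCc2cn(Cc3ccc(OC)cc3)nn2)ccc([c:3]1)Br)C[CH:7]=[CH2:5]>>COc1ccc(Cn2cc(CNc3ccc(Br)[c:3]4[C@@H:7]([CH2:5])CN(C(=O)c5cc6ccccc6o/c5=N\[H])c43)nn2)cc1`, and none is drawn as breaking. C5-C7, a double bond in the reactant, drops to a single bond. What happens here is an attack of an aryl radical on an allyl group that makes a five-membered ring.

What sits on these atoms? C3 is the radical carbon of the benzene ring, flanked by the ring carbon that bears the amide nitrogen and the ring carbon that bears bromine. C7 is the inner carbon of the allyl group, joined through a methylene to that same nitrogen, and C5 is its terminal methylene. The new ring therefore holds the nitrogen, the methylene, C7, C3 and the ring carbon, and C5 stands outside it as a methylene radical.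

What has to be known next? How close are C7 and C3 in the transition structure, and how much has C5-C7 stretched there? The computation shows a C7-C3 distance of 2.33 Å at the transition state beside C5-C7 at 1.34 Å in the transition state. For comparison, the reactant's allyl group has C5-C7 of length 1.32 Å at the reactant end of the path. Set beside these stand a C7-C3 distance of 1.52 Å at the path's product end and a C5-C7 distance of 1.48 Å at the path's end.

That leaves two questions: how high is the barrier, and where does the step finish? For both, energies are gas-phase free energy (Grimme's treatment of low modes, at 298 K and 1 atm), measured from the path's first minimum. The neural network potential OrbMol v2 produced energies and structures. This ring closure has a barrier of 1.7 kcal/mol. It comes with a -34.2 kcal/mol reaction energy between the two end minima. The path started from one initial conformer. The potential imitates ωB97M-V with def2-TZVPD.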